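The forecaster had the structures and none of the calculation's numbers. It was given the reaction as drawn, `[H]/N=[CH:6]/[C@@H:7](C)[C@@H:8](C)[N:2](C)O>>C/[CH:7]=[CH:8]\C.[H]/N=[CH:6]/[N:2](C)O`, along with the bonds that change, the level and the medium. Energies, distances and bond orders stayed out of its sight. The drawing shows C6 as an imine carbon, double-bonded to a nitrogen that bears hydrogen and joined to C7. C7 carries a methyl group and is joined to C8. C8 carries a methyl group and N2, and N2 carries a methyl group and a hydroxyl group. On the product side, N2 is bound to C6, and C7 and C8 are the two carbons of an alkene with its methyl groups cis. N2-C6 forms, C7-C6 breaks, C8-N2 breaks, and C8-C7 rises to a double bond.

From these structures the forecaster reasoned that the lone pair on N2 could reach the imine carbon C6. It expected only weak help from that lone pair, because two single bonds would have to cleave at once in an arrangement of four atoms. The barrier should therefore lie above six-center transfers and below a naked homolytic fragmentation. The forecaster expected a modestly exothermic step, so the transition state should not be late. The forecaster judged that the new N2-C6 bond would have to be substantially formed before C7-C6 and C8-N2 could let go. The forecaster concluded that the saddle point should be central and fairly synchronous. The forecaster pictured the breaking C8-N2 bond as stretched and the forming N2-C6 bond as slightly shorter.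

The geometry comes first. At the transition state the reacting atoms form a ring of four atoms. The bond that N2 leaves starts from a C8-N2 distance of 1.47 Å at the reactant end of the path. The optimised saddle point has a C8-N2 distance of 1.78 Å at the transition state. The forecast of 2.05 Å for C8-N2 came out 0.27 Å too long. The new bond to N2 ends at an N2-C6 distance of 1.38 Å at the product end of the path. At the saddle point the computed structure has an N2-C6 distance of 1.51 Å at the transition state. The forecast of 1.95 Å for N2-C6 came out 0.44 Å too long. The carbon-carbon bond that breaks runs from a C7-C6 distance of 1.51 Å at the reactant end of the path to a C7-C6 distance of 2.13 Å at the transition state.

Energies enter next: energies are given in electronic energy at ωB97M-V/def2-TZVP//B3LYP-D3(BJ)/def2-SVP in the gas phase, unless something else is named, and a barrier is counted from the minimum at the reactant end of the path. The calculation places this saddle point at a barrier of 70.0 kcal/mol in electronic energy above the minimum at the reactant end of the path at ωB97M-V/def2-TZVP//B3LYP-D3(BJ)/def2-SVP in the gas phase. The blind forecast of 48.0 kcal/mol for the barrier in electronic energy above the minimum at the reactant end of the path at ωB97M-V/def2-TZVP//B3LYP-D3(BJ)/def2-SVP in the gas phase came out 22.0 kcal/mol too low.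

There remains the look of the transition state. For charges and bond orders, charges are IAO charges and bond orders are Wiberg bond orders in the IAO basis, at B3LYP-D3(BJ)/def2-SVP. The two atoms to compare start with C7 with a charge of -0.11 e at the reactant end of the path and N2 with a charge of -0.10 e. The saddle point then carries C7 with a charge of -0.30 e at the transition state and N2 with a charge of 0.10 e. Among the bonds that form and break, the same structure has N2-C6 with a bond order of 0.87 and C8-N2 with a bond order of 0.58. Alongside these stand C7-C6 with a bond order of 0.37 and C8-C7 with a bond order of 1.21. Along the path N2-C6 changes before C7-C6, and along the path C8-N2 lags behind N2-C6. N2-C6 has covered 75% of the way to its product bond order at the transition state, and C7-C6 has covered 63% of the way to its product bond order. C8-N2 has covered 41% of the way to its product bond order. The saddle point is thus less synchronous than the forecaster expected. The three forming and breaking bonds have made 60% of their change in bond order on average. The blind forecast that the transition state would be central holds: the saddle point is central.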